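Reading this the way I read any reaction scheme, here is the step: `O=[N+]([O-])c1cccc([N:5]=[N+:8]=[N-:7])c1.N#C[C:4]#[C:6]C#N>>N#C[c:4]1[n:5](-c2cccc([N+](=O)[O-])c2)[n:8][n:7][c:6]1C#N`. On the azide side, N5 carries the aryl ring, and that ring has a nitro group meta to the azide. N8 sits in the middle of the azide chain with the formal plus charge, and N7 is the free end with the formal minus charge. On the other side, C4 and C6 are the two carbons of the triple bond, and each of them carries a cyano group. Both alkyne carbons bear the same group, so swapping C4 and C6 gives the same compound on the right. The product is built on a five-membered ring with three nitrogens and two carbons. Going round it, the atoms run C4, N5, N8, N7, C6, with the aryl ring on N5 and a cyano group on each ring carbon. Two new bonds form, N5-C4 and N7-C6. C4-C6 is a triple bond on the left and a ring bond on the right, and N8-N7 also ends up in the ring.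

The step drawn here, read from left to right, is a 1,3-dipolar cycloaddition of an azide to an alkyne.

What I want from the calculation is how high the climb goes, where the transition state sits and in what order the two new bonds come. Unless something else is named, an energy here is an electronic energy at B3LYP-D3(BJ)/def2-SVP in the gas phase and a barrier is counted from the complex of the two partners, and bond orders are Wiberg bond orders in the IAO basis.

Two pairs of atoms carry the story along the path: N5 with C4, and N7 with C6. 4% of the way along the stretch of the path in which the bonds change, the electronic energy at B3LYP-D3(BJ)/def2-SVP in the gas phase lies 12.2 kcal/mol above the complex of the two partners; N5-C4 measures 2.42 Å (bond order 0.09), N7-C6 measures 2.52 Å (0.07).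

Do N5-C4 and N7-C6 change together, or one after the other? Along the path N7-C6 and N5-C4 change together.

How high does the path go? The calculation gives a barrier that comes to 19.0 kcal/mol in electronic energy above the complex of the two partners at B3LYP-D3(BJ)/def2-SVP in the gas phase. Right beside it stands a barrier that comes to 21.0 kcal/mol in electronic energy above the complex of the two partners at ωB97M-V/def2-TZVP//B3LYP-D3(BJ)/def2-SVP in the gas phase.

Where does the transition state lie? The transition state is reached at 35% of the stretch of the path in which the bonds change.

How far have the two new bonds come at the transition state? At the transition state the two forming bonds stand, on average, at 24% of their change in bond order; under 40% counts as early and over 60% as late, so it is early; the per cent of the stretch measures something else, the place on the way.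

Look again at N5, C4, N7 and C6. 35% of the way along the stretch of the path in which the bonds change, the electronic energy at B3LYP-D3(BJ)/def2-SVP in the gas phase lies 19.0 kcal/mol above the complex of the two partners; N5-C4 measures 2.13 Å (bond order 0.30), N7-C6 measures 2.15 Å (0.31).

At 35% of that stretch the path is not yet at its end: the energy there lies 76.7 kcal/mol above the minimum at the product end of the path. The whole step has a reaction energy that comes to -57.7 kcal/mol in electronic energy between the minima at the two ends of the path at B3LYP-D3(BJ)/def2-SVP in the gas phase.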